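`C[C:3](=O)[N:6](C)[C:7](=O)[NH2:8]`

How high is the barrier when this one molecule splits in two, and what margin do I keep on a further step of its kind?

At the saddle point the bonds change in a ring of four reacting atoms, C3, N6, C7 and N8, and the step as drawn is `C[C:3](=O)[N:6](C)[C:7](=O)[NH2:8]>>C[N:6]=[C:7]=O.C[C:3](=O)[NH2:8]`. The steps of one class all share one pattern of changing bonds between the same elements; in this step a carbon-nitrogen bond forms, two carbon-nitrogen bonds break and a carbon-nitrogen single bond becomes a double bond; the members are steps that start from one molecule, taken from a public data set and computed anew. In the steps of one class the same bonds change and the same ones share an atom; the members have at most 10 non-hydrogen atoms.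

Let us read the reactant atom by atom. It is a urea with an acetyl group on one of its nitrogens. That nitrogen, N6, is bonded to C3, to C7 and to a methyl group. C3 is the acetyl carbon: it bears a methyl group and a doubly bonded oxygen. C7 is the urea carbon: it bears a doubly bonded oxygen and links N6 to N8. N8 is the terminal amino nitrogen, with its two hydrogens.

In this step the C3-N8 bond forms, while N6-C3 breaks and C7-N8 breaks. N6-C7 rises to a double bond. The products are two molecules: methyl isocyanate, whose new feature is the double bond between N6 and C7, and acetamide, in which C3 now bears N8.

Measured from the minimum at the reactant end of the path, the two barriers share one level, B3LYP-D3(BJ)/def2-SVP in the gas phase, which also gave geometries and harmonic frequencies; in this class one molecule passes through the saddle point. The energy that vibrations keep at absolute zero, the zero-point energy, differs between starting point and saddle point: that difference is added to the electronic barrier. A correction of -1.8 kcal/mol leads from this step's barrier of 53.4 kcal/mol in electronic energy to 51.6 kcal/mol with zero-point energy. 156 steps counted for the class: a median correction of -2.5 kcal/mol, four in five between -3.6 kcal/mol and -1.6 kcal/mol; this step's correction lies inside that range. An estimate for a further step of the class: its electronic barrier with 2.5 kcal/mol taken off, give or take 1.1 kcal/mol; at least four counted steps in five bear that out. 53.4 kcal/mol less 2.5 kcal/mol leaves 50.9 kcal/mol; computed: 51.6 kcal/mol; the gap, 0.7 kcal/mol, lies inside the margin.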